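What happens to the atoms in this rearrangement, `C[O:2][CH:6](C)[C:8](C)(N)[CH2:4]N>>C[O:2][C:8](C)(N)[CH:6](C)[CH2:4]N`?

The bonds change in a ring of four reacting atoms at the saddle point: C4, C6, C8 and O2. The steps classed with this one are steps that start from one molecule, taken from two public data sets and computed anew; they share one pattern of bonds with it: a carbon-carbon bond forms, a carbon-oxygen bond forms, a carbon-carbon bond breaks and a carbon-oxygen bond breaks. Of a structure only the changing bonds, and which of them have an atom in common, decide on membership; 10 non-hydrogen atoms is the largest member's size.

Take the reactant, an uncharged open chain with one methoxy group and two amino groups. C6 and C8 are neighbouring carbons. C6 bears one hydrogen, a methyl group and the methoxy oxygen O2, and O2 carries its own methyl group. C8 bears no hydrogen: its substituents are a methyl group, an amino group and the methylene carbon C4. C4 carries two hydrogens and the second amino group, and with them it makes up an aminomethyl group on C8. Four bonds change in the one step. C8-C4 breaks, and C6-O2 breaks. C6-C4 forms, and C8-O2 forms. These two are the new bonds of the product, where the methoxy group and the aminomethyl group have traded places: C6 now bears the aminomethyl group, a methyl group and a hydrogen, and C8 now bears the methoxy group, a methyl group and an amino group.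

Both barriers count from the minimum at the reactant end of the path, at B3LYP-D3(BJ)/def2-SVP, with geometries and harmonic frequencies of that level, as an ideal gas at 298.15 K and 1 atm; in this class one molecule passes through the saddle point. A free energy of activation holds more than the electronic barrier: the changes in zero-point energy and thermal enthalpy, and the entropy change times minus the temperature. The electronic barrier of this step, 77.5 kcal/mol, becomes 70.7 kcal/mol in free energy: the correction amounts to -6.8 kcal/mol. 92 steps counted for the class: a median correction of -4.9 kcal/mol, four in five between -6.5 kcal/mol and -2.4 kcal/mol; this step's correction lies under that range. An estimate for a further step of the class: its electronic barrier with 4.9 kcal/mol taken off, give or take 2.5 kcal/mol; at least four counted steps in five bear that out. Here: 77.5 kcal/mol less 4.9 kcal/mol leaves 72.6 kcal/mol, against 70.7 kcal/mol computed: 1.9 kcal/mol apart, inside the margin; the margin is the longer of that range's two sides from the median, so a step beyond the end nearer the median can still lie inside it. With the geometries unchanged, a better level, ωB97M-V/def2-TZVP, gives this step an electronic barrier of 84.8 kcal/mol.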